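`Brc1ccc([C:3]([S:4][CH2:8][CH:5]=[CH2:6])=[CH2:7])cc1`

Two bonds carry this rearrangement: C7-C6 forms and S4-C8 breaks. The starting material is `Brc1ccc([C:3]([S:4][CH2:8][CH:5]=[CH2:6])=[CH2:7])cc1`, an allyl vinyl sulfide with a bromophenyl ring on C3. Sulfur S4 links the vinyl carbon C3 to the allyl methylene C8, and the two free alkene ends are C7 and C6. The product is `Brc1ccc([C:3](=[S:4])[CH2:7][CH2:6][CH:5]=[CH2:8])cc1`, a thioketone with a butenyl chain.

The drawn structures show what the other four bonds do. C3-S4 rises to a double bond. C8-C5 rises to a double bond. C7-C3 drops to a single bond. C5-C6 drops to a single bond. So six atoms are involved, C3, S4, C8, C5, C6 and C7, and in the computed transition state the reacting atoms form a ring of six atoms in a chair shape. The bromophenyl ring stays attached to C3 from one end of the reaction to the other.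

That leaves the questions a drawing cannot settle. Where on the path does the transition state lie? How do the carbon-carbon bond and the sulfur-carbon bond compare at the top? Does the path run in one stage, or does it pause somewhere? And how high is the barrier?

Two conventions come before any number. For all that follows, energies are given in electronic energy at B3LYP-D3(BJ)/def2-SVP in the gas phase, unless something else is named, and a barrier is counted from the minimum at the reactant end of the path. Also, bond orders are Wiberg bond orders in the IAO basis and charges are IAO charges.

Start near the reactant end and look at the gap between the two alkene ends and at the bond from sulfur to the allyl carbon. In the calculation, at 3% of the stretch of the path in which the bonds change the electronic energy at B3LYP-D3(BJ)/def2-SVP in the gas phase is 6.8 kcal/mol above the minimum at the reactant end of the path, with C7-C6 at 2.74 Å (bond order 0.05), S4-C8 at 1.90 Å (0.90).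

The next thing to find is the top of the path. According to the computed path, the transition state lies at 46% of the stretch of the path in which the bonds change. Counting by the bonds themselves, judged by how far the bond changes have come, the transition state is central.

Now look at the same two bonds just past that top, where both distances and both bond orders can be set side by side. There, at 50% of the stretch of the path in which the bonds change the electronic energy at B3LYP-D3(BJ)/def2-SVP in the gas phase is 18.8 kcal/mol above the minimum at the reactant end of the path, with C7-C6 at 2.05 Å (bond order 0.51), S4-C8 at 2.31 Å (0.45).

How do the two changes compare with each other? Each bond has its own midpoint on the path: C7-C6 is half changed at 48% of the stretch of the path in which the bonds change, and S4-C8 is half changed at 48% of that stretch. At the top itself the comparison is direct: at the transition state, S4-C8 and C7-C6 are about equally far along.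

Is there a resting place anywhere between the sulfide and the thioketone? On this point, the path has a single stage.

What remains is the height of the climb. The path's own level yields a barrier of 19.0 kcal/mol in electronic energy above the minimum at the reactant end of the path at B3LYP-D3(BJ)/def2-SVP in the gas phase. A single-point energy on the same geometries with the second method comes out as a barrier of 25.8 kcal/mol in electronic energy above the minimum at the reactant end of the path at ωB97M-V/def2-TZVP//B3LYP-D3(BJ)/def2-SVP in the gas phase.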